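Let us start with the bonds that change, read off `C/C([N:6]=O)=[C:8](\N)[CH:2](C)C>>CC([N:6]([O-])[CH:2](C)C)=[C:8]=[NH2+]`. We have a tetrasubstituted alkene: one end holds a methyl and a nitroso group, the other an amino group and an isopropyl group. On the right the isopropyl group sits on the nitroso nitrogen, whose oxygen is now drawn as an oxide, and the amino end is drawn as a cumulated iminium. One bond forms, C2-N6, and one bond breaks, C2-C8.

Reactant end of the path, transition state, product end: in that order, the labelled atoms' IAO charges, at B3LYP-D3(BJ)/def2-SVP, in e: C8 0.18, -0.08, -0.22; C2 -0.08, 0.02, -0.01; N6 0.01, 0.13, 0.30.

C8 is the alkene carbon that holds the amino group and, on the left of the board, the isopropyl group; in the calculation, on the way to the transition state C8 has become more negative by 0.26 e: the largest such shift among the labelled atoms. N6 is the nitrogen of the nitroso group, doubly bonded to oxygen on the left and bonded to the other alkene carbon; the computed path finds that on the way to the transition state N6 has become more positive by 0.12 e: the largest such shift among the labelled atoms.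

Again reactant end, transition state, product end of the path: the Wiberg orders (IAO basis, at B3LYP-D3(BJ)/def2-SVP) of the bonds that change: C2-N6 0.00, 0.29, 0.89; C2-C8 0.99, 0.38, 0.03.

C2 is the methine carbon of the isopropyl group, with its two methyl groups and one hydrogen, and both changing bonds meet at it. Across the two bonds at C2, of the bonds that form or break, C2-C8, which breaks, has come furthest at the transition state, 63% of its change in bond order, and C2-N6, which forms, least, 32%.

In the mode that belongs to the single imaginary frequency of 368i cm-1 at the transition state, C2-C8 has the largest share of the stretching of the two forming and breaking bonds: 63%.

For the passage of the isopropyl group from the alkene carbon to the nitroso nitrogen, the calculation gives a barrier in electronic energy above the minimum at the reactant end of the path at ωB97M-V/def2-TZVP//B3LYP-D3(BJ)/def2-SVP in the gas phase that comes to 81.0 kcal/mol.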